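Student: When ethyne meets this dimethylhydrazine, which bonds move, in what sequence, and how high is the hill?

Start with what the drawings show. The two reactants are `[CH:9]#[CH:6]` and `C[NH:5][NH:4][CH3:8]`. The alkyne carbons C6 and C9 each carry one hydrogen and nothing else. In the hydrazine, N5 and N4 are joined to each other; each bears one hydrogen and one methyl group. The methyl carbon on N4 is C8, and H8 is one of its hydrogens. The products are `C[NH:5][CH:6]=[CH2:9]` and `[NH:4]=[CH2:8]`. Comparing the two sides gives the list of changes. N5-C6 forms and H8-C9 forms. C8-H8 breaks and N4-N5 breaks. C8-N4 rises to a double bond, and C6-C9 drops to a double bond. Written in a row, H8, C8, N4, N5, C6 and C9 are six atoms, and at the transition state they make up a ring of six.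

Before any number, here is how a forecaster who saw only these structures thought about it. The forecaster reasoned that the lone pair on N5 would push into C6 and that the bond between the two nitrogens should give way easily. It expected the hydrogen on an ordinary methyl group to be the costly thing to move, so the hydrogen transfer to C9 should come only once the link from N5 to C6 had developed. From that unevenness the forecaster pictured two stages over one saddle point. It also expected the saddle point to sit near the middle of the path. For the height, the forecaster argued that a plain alkyne and a plain methyl hydrogen should make the climb costly, and it thought that the weak bond between the nitrogens should give some of that back.

Now walk the path. Two conventions come with it: charges are IAO charges and bond orders are Wiberg bond orders in the IAO basis, and unless something else is named, an energy here is an electronic energy at B3LYP-D3(BJ)/def2-SVP in the gas phase, and a barrier is counted from the complex of the two partners.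

Stop in the middle of the stretch and look at the nitrogen-carbon contact, then at where the hydrogen sits: 50% into the stretch of the path in which the bonds change, the electronic energy at B3LYP-D3(BJ)/def2-SVP in the gas phase stands at 40.1 kcal/mol above the complex of the two partners; H8-C9 is 2.22 Å long (bond order 0.03), N5-C6 is 1.54 Å long (0.81), C8-H8 is 1.10 Å long (0.91), N4-N5 is 1.52 Å long (0.92).

Where does the top of the hill lie? In the calculation, the transition state lies at 80% of the stretch of the path in which the bonds change. At that point at the transition state, N5-C6 is further along than N4-N5, and N4-N5 is further along than C8-H8 at the transition state. On the position of the saddle point, the blind forecast that the transition state would be central holds: judged by how far the bond changes have come, the transition state is central.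

Next look at the hydrogen and at the two nitrogens close to the product end: 99% into the stretch of the path in which the bonds change, the electronic energy at B3LYP-D3(BJ)/def2-SVP in the gas phase stands at 29.5 kcal/mol above the complex of the two partners; H8-C9 is 1.20 Å long (bond order 0.74), N5-C6 is 1.34 Å long (1.38), C8-H8 is 1.75 Å long (0.12), N4-N5 is 2.19 Å long (0.12).

Now the sequence. The blind forecast that N5-C6 would change before H8-C9 along the path holds: along the path H8-C9 lags behind N5-C6. For the hydrogen's two bonds, along the path C8-H8 and H8-C9 change together. The blind forecast that the path would run in two stages holds: the path runs in two stages through a single transition state, with no minimum between them.

That leaves the height. The path's own summit corresponds to a barrier in electronic energy above the complex of the two partners at B3LYP-D3(BJ)/def2-SVP in the gas phase that comes to 50.4 kcal/mol. A single-point energy on the same geometries yields a barrier in electronic energy above the complex of the two partners at ωB97M-V/def2-TZVP//B3LYP-D3(BJ)/def2-SVP in the gas phase that comes to 58.4 kcal/mol. As to the number put forward beforehand, the blind forecast of 36.0 kcal/mol for the barrier in electronic energy above the complex of the two partners at B3LYP-D3(BJ)/def2-SVP in the gas phase lies 14.4 kcal/mol under the calculated value.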